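Notes for later, the bonds to make and break in `C[Se@@:6](=[O:4])[CH2:5][CH2:1]C(F)(F)C(F)(F)F>>C[Se:6][OH:4].FC(F)(F)C(F)(F)[CH:1]=[CH2:5]`: H1-O4 is the new one, and H1-C1 and C5-Se6 are the ones to lose. The step drawn here, read from left to right, is a selenoxide syn elimination.

The left side is one molecule. Se6 is the selenium, and it carries three partners: a methyl group, O4 through a double bond, and the methylene carbon C5. C5 is joined to C1, a second methylene carbon, and H1 is one of the two hydrogens on C1. C1 also bears a pentafluoroethyl group, which is a difluoromethylene unit with a trifluoromethyl group at its end.

The right side is two separate molecules. One is `C[Se:6][OH:4]`, where Se6 is bonded to the methyl carbon and O4, and O4 is capped by H1. The other is the fluorinated alkene `[CH2:5]=[CH:1]C(F)(F)C(F)(F)F`, with C5 as its terminal methylene end and C1 as the carbon holding the pentafluoroethyl group. Se6-O4 drops to a single bond, and C1-C5 rises to a double bond. At the transition state, H1, C1, C5, Se6 and O4 form a ring of five atoms.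

By reaction energy is meant the difference between the separate, relaxed molecules of the two sides; both levels are run on one set of geometries, from B3LYP-D3(BJ)/def2-SVP; all energies are electronic energies in the gas phase. This step's reaction energy reads -1.0 kcal/mol at B3LYP/def2-SVP and 5.2 kcal/mol at B3LYP-D3(BJ)/def2-SVP; the shift is +6.2 kcal/mol; so the reaction energy changes sign with the level. In this class, with 99 steps counted, the shift has a median of +8.2 kcal/mol, eight of ten from +6.4 kcal/mol to +11.7 kcal/mol; among those counted, this step lies under that span. Given a further step of the class, its reaction energy at B3LYP/def2-SVP plus 8.2 kcal/mol stands for the one at B3LYP-D3(BJ)/def2-SVP, allowing 3.5 kcal/mol (how far that span reaches from its median); the margin is on the shift between the two levels alone, not on how accurate either level is. Applied to this step, the rule turns -1.0 kcal/mol into 7.2 kcal/mol (plus 8.2 kcal/mol); the value computed at B3LYP-D3(BJ)/def2-SVP is 5.2 kcal/mol; the difference, 2.0 kcal/mol, is inside the margin; a step beyond the span's end nearer the median can still lie inside the margin, which is the span's longer side.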